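`[CH2:3]=[CH:4][O-:8].c1coc(/[CH:5]=[CH:9]/[CH:10]=[O:6])c1`

C3-C5 is the one bond that has to be made, and no bond is drawn as breaking: `[CH2:3]=[CH:4][O-:8].c1coc(/[CH:5]=[CH:9]/[CH:10]=[O:6])c1>>c1coc([C@H:5]([CH2:3][CH:4]=[O:8])/[CH:9]=[CH:10]/[O-:6])c1`. The partner on the left is a small anion. C3 is its methylene end, C4 carries one hydrogen, and O8 on C4 carries the formal negative charge. The partner on the right is neutral. Its chain runs out from the furan ring through C5 and C9 to C10, with a double bond between C5 and C9 and the aldehyde oxygen O6 on C10. The furan is a five-membered ring with one oxygen, and it appears on both sides of the arrow.

Comparing the two sides of the drawing shows what else has to change along with the new bond. In the anion, C4-O8 rises to a double bond and C3-C4 drops to a single bond. In the chain, C5-C9 drops to a single bond, C9-C10 rises to a double bond and C10-O6 drops to a single bond. The formal negative charge stands on O6 in the drawn product, and O8 is an aldehyde oxygen there. C5 carries four different groups on that side: a hydrogen, the furan ring, C3 and C9. As drawn, from left to right, this step is a Michael addition of an enolate or phenolate through carbon.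

Distances and energies for C3-C5 have to come from the calculation. Unless something else is named, an energy here is an electronic energy at B3LYP-D3(BJ)/ma-def2-SVP (with p functions on hydrogen) in a conductor-like polarizable continuum model of dimethyl sulfoxide, and a barrier is counted from the complex of the two partners; the geometries were optimised in that medium too. Bond orders are Wiberg bond orders in the IAO basis.

Take the bond to be made, C3-C5, and read its length and order along the path. At 2% of the stretch of the path in which the bonds change the electronic energy at B3LYP-D3(BJ)/ma-def2-SVP (with p functions on hydrogen) in a conductor-like polarizable continuum model of dimethyl sulfoxide is 1.6 kcal/mol above the complex of the two partners, with C3-C5 at 2.89 Å (bond order 0.06). Where does the transition state lie? The transition state lies at 54% of the stretch of the path in which the bonds change. How high is the climb to reach it? The calculation has a 5.4 kcal/mol barrier in electronic energy above the complex of the two partners at B3LYP-D3(BJ)/ma-def2-SVP (with p functions on hydrogen) in a conductor-like polarizable continuum model of dimethyl sulfoxide. Beside that stands a 9.4 kcal/mol barrier in electronic energy above the complex of the two partners at ωB97M-V/def2-TZVP//B3LYP-D3(BJ)/ma-def2-SVP (with p functions on hydrogen) in a conductor-like polarizable continuum model of dimethyl sulfoxide. How far have the bond changes come at that transition state? Judged by how far the bond changes have come, the transition state is early. Along the path the bonds change in one stage. At what point of the path is C3-C5 half changed? C3-C5 is half changed at 64% of the stretch of the path in which the bonds change.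

Read C3-C5 once more, and the energy with it. At 75% of the stretch of the path in which the bonds change the electronic energy at B3LYP-D3(BJ)/ma-def2-SVP (with p functions on hydrogen) in a conductor-like polarizable continuum model of dimethyl sulfoxide is 2.6 kcal/mol above the complex of the two partners, with C3-C5 at 1.95 Å (bond order 0.63). The point at 75% of that stretch is not the path's end: its energy stands 11.9 kcal/mol above the minimum at the product end of the path. For the whole step the calculation has a reaction energy in electronic energy between the minima at the two ends of the path at B3LYP-D3(BJ)/ma-def2-SVP (with p functions on hydrogen) in a conductor-like polarizable continuum model of dimethyl sulfoxide that comes to -9.3 kcal/mol.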